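`[CH2:1]=[O+:5][O-:9].Fc1cccc([CH:8]=[CH2:2])c1`

You ask: with C1-C8 and O9-C2 to be made in `[CH2:1]=[O+:5][O-:9].Fc1cccc([CH:8]=[CH2:2])c1>>Fc1cccc([C@H:8]2[CH2:1][O:5][O:9][CH2:2]2)c1`, what changes at the atoms on each side?

As drawn, from left to right, this step is a 1,3-dipolar cycloaddition of a carbonyl oxide to an alkene.

On the left stands `[CH2:1]=[O+:5][O-:9]`, the carbonyl oxide: C1 is a methylene carbon with two hydrogens, double-bonded to O5, which bears a formal positive charge and is bonded in turn to O9, which bears a formal negative charge. Beside it stands `[CH2:2]=[CH:8]c1cccc(F)c1`, the alkene: a benzene ring carrying fluorine and, meta to the fluorine, a vinyl group. In that vinyl group, C8 bears the benzene ring and one hydrogen, and C2 is a methylene end with two hydrogens. The product `Fc1cccc([CH:8]2[CH2:1][O:5][O:9][CH2:2]2)c1` is one neutral molecule with a saturated five-membered ring, two of its members being adjacent oxygens. That ring runs C8, C1, O5, O9, C2 and back to C8, with the fluorophenyl group on C8. C1-C8 forms as a new bond between the carbon of the carbonyl oxide and the aryl-bearing carbon of the alkene, and O9-C2 forms as a new bond between the terminal oxygen and the methylene end. No bond between two atoms is gone: C1-O5 drops to a single bond, and C8-C2 drops to a single bond. O5 and O9 bear no formal charge in the product.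

Electronic energies in the gas phase are used throughout; the two levels differ in how the energy is computed, not in the structures: the geometries are those of B3LYP-D3(BJ)/def2-SVP; each reaction energy is taken between the separate, relaxed molecules of the two sides. From B3LYP/def2-SVP to B3LYP-D3(BJ)/def2-SVP this step's reaction energy goes from -59.7 kcal/mol to -64.6 kcal/mol, a shift of -4.9 kcal/mol. Over 241 counted steps of this class, the median shift is -5.2 kcal/mol, with eight of ten between -6.5 kcal/mol and -4.5 kcal/mol; among those counted, this step lies inside that span. With a further step of this class in hand, the estimate of the reaction energy at B3LYP-D3(BJ)/def2-SVP is the value at B3LYP/def2-SVP less 5.2 kcal/mol, give or take 1.3 kcal/mol, as far as that span reaches from the median; what the margin covers is the shift's spread among the counted steps, not the error of either level. For this step the rule yields -59.7 kcal/mol less 5.2 kcal/mol, that is -64.9 kcal/mol; the calculation at B3LYP-D3(BJ)/def2-SVP has -64.6 kcal/mol; the difference, 0.3 kcal/mol, is inside the margin.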